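Before quoting a barrier, look at what is drawn. The five-membered ring `Cl[c:9]1o[cH:4][cH:6][cH:8]1` carries a chlorine on C9, next to the ring oxygen; C4, on the other side of that oxygen, bears only hydrogen. In `CO/[CH:5]=[CH:3]/C#N` the methoxy group sits on C5 and the cyano group on C3. In the product `CO[C@H:5]1[C@@H:4]2O[C@@:9](Cl)([CH:8]=[CH:6]2)[C@@H:3]1C#N` two bonds are new: C9-C3 forms and C4-C5 forms. C8-C6 rises to a double bond, while C3-C5 drops to a single bond. The reacting atoms form a ring of six atoms at the transition state, which is exo.

How high is the saddle point, and what must be named before that question has one answer? A convention has to be fixed: the level is ωB97M-V/def2-TZVP//B3LYP-D3(BJ)/def2-SVP in the gas phase and the energies are given in electronic energy, unless something else is named; a barrier is counted from the separated molecules. Under it the calculation gives a 28.2 kcal/mol barrier in electronic energy above the separated molecules at ωB97M-V/def2-TZVP//B3LYP-D3(BJ)/def2-SVP in the gas phase.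

What does the kind of energy do to this figure? As for vibrations at rest, going from electronic energy to electronic energy with zero-point energy at B3LYP-D3(BJ)/def2-SVP in the gas phase moves the barrier, counted from the separated molecules, by 0.8 kcal/mol, which counts as about the same. For the thermal step beyond that, going from electronic energy to enthalpy at B3LYP-D3(BJ)/def2-SVP in the gas phase moves the barrier, counted from the separated molecules, by 0.1 kcal/mol, which counts as about the same. Which number stands once free energy is asked for? The same saddle point then shows a 42.3 kcal/mol barrier in free energy (harmonic, 1 atm) above the separated molecules at ωB97M-V/def2-TZVP//B3LYP-D3(BJ)/def2-SVP in the gas phase.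

How are the softest vibrations handled? In the treatment after Grimme the entropy of each vibration lies between that of a harmonic oscillator and that of a free rotor, moving toward the rotor as the vibration softens, while zero-point energy and enthalpy remain harmonic. With it the computed value is a 42.7 kcal/mol barrier in free energy (low modes after Grimme, 1 atm) above the separated molecules at ωB97M-V/def2-TZVP//B3LYP-D3(BJ)/def2-SVP in the gas phase. And which standard state is meant? Changing it leaves a 40.8 kcal/mol barrier in free energy (low modes after Grimme, 1 M) above the separated molecules at ωB97M-V/def2-TZVP//B3LYP-D3(BJ)/def2-SVP in the gas phase.

From where is the count taken? The two partners form a complex, and that complex is a second starting point. Counted from it, the climb comes out as a 34.0 kcal/mol barrier in electronic energy above the complex of the two partners at ωB97M-V/def2-TZVP//B3LYP-D3(BJ)/def2-SVP in the gas phase. In free energy the optimised structures yield a 37.1 kcal/mol barrier in free energy (harmonic, 1 atm) above the complex of the two partners at ωB97M-V/def2-TZVP//B3LYP-D3(BJ)/def2-SVP in the gas phase. How far apart do the two zeros lie at the level of the geometries? There, counted from the complex of the two partners the barrier in electronic energy at B3LYP-D3(BJ)/def2-SVP in the gas phase is 7.9 kcal/mol higher than counted from the separated molecules. One caution: in a basis of this size each partner borrows the other's basis functions once the two are close, which lowers the complex and the transition state by a few kcal/mol against the separated molecules (basis-set superposition).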